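We begin at the reactant end of the path, with the open chain as drawn and every atom still in its starting bonds: `C/[C:8]([CH:4]=[CH2:7])=[CH:5]/[C:3](C)=[C:1]=O>>C[C:8]1=[CH:4][CH2:7][C:1](=O)[C:3](C)=[CH:5]1`. The step drawn here, read from left to right, is a six-electron ring closure of a dienylketene to a cyclohexa-2,4-dienone.

On the left, the chain ends in the ketene unit, in which C1 carries the oxygen by a double bond and is double-bonded to C3 as well. C3 bears a methyl group and is joined by a single bond to C5, which bears one hydrogen. C5 is double-bonded to C8. C8 carries another methyl group and is joined by a single bond to C4. C4, which bears one hydrogen, is double-bonded to C7, the methylene end of the chain. The two ends of this run of double bonds are C1 and C7, and these are the atoms that must meet.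

What stands at those two atoms is soon told. C1 bears its oxygen and no other group. C7 bears two hydrogens and no other group. Both methyl groups stand on interior atoms of the chain: the one on C3 is on the atom next to C1, and the one on C8 is two bonds away from C7. Each of C5 and C4 bears a single hydrogen.

On the right, C1-C7 forms, and this new bond closes a six-membered ring made up of C1, C3, C5, C8, C4 and C7. It is the one bond that the drawing adds, and no link between two atoms is lost altogether. The double bonds of the chain shift around the ring. C1-C3 drops to a single bond, C5-C8 drops to a single bond, and C4-C7 drops to a single bond, whereas C3-C5 rises to a double bond and C8-C4 rises to a double bond. C1 ends as a ring ketone carbon that keeps its oxygen, and C7 ends as a ring methylene, bonded to C1 and C4, that keeps both its hydrogens. The methyl groups stay on C3 and C8, and reactant and product are isomers. The structures list these changes; their progress along the path belongs to the calculation, which traced that path from the saddle point to both ends.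

A bond's progress is the share made of its change in Wiberg bond order from end to end of the path; the energies, electronic, in the gas phase, at B3LYP-D3(BJ)/def2-SVP, count from the minimum at the reactant end of the path. 6.6 kcal/mol up to the saddle point, -35.3 kcal/mol from end to end of the path. At the saddle point C1-C7 measures 2.23 Å (bond order 0.27). The forming bond has come 26% of its way at the saddle point; the 176 steps of its class computed alike show a median of 26%, eight of ten between 24% and 29%: this step lies inside that span. Up to a reaction energy of -29.4 kcal/mol, their median, these steps make up the more downhill half, with saddle points at a median of 25%; the other half at 28%: in this class the bonds have come less far at the saddle points of the more downhill steps; this step is of the more downhill half. Beside two other classes computed alike, from the most downhill on, each with its median reaction energy and the median of how far the bonds have come at its saddle points: 63 steps of the kind a 1,3-dipolar cycloaddition of a nitrile imine to a nitrile: -79.2 kcal/mol, 17%; this step's own class, 176 steps: -29.4 kcal/mol, 26%; 189 steps of the kind a loss of dihydrogen from a five-membered ring (a 1,4-elimination across the ring): +10.5 kcal/mol, 47%. A next step of this step's class has 3 points to allow for around the class's median: eight of ten or more of its steps keep within that; less far the more downhill that next step is.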